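Read off the groups at the reacting atoms in this drawing with me: `FC(F)(F)c1cccc(-c2cn[c:4]([N:8]=[N+:9]=[N-:5])[n:7]c2)c1>>FC(F)(F)c1cccc(-c2cn[c:4]3[n:8][n:9][n:5][n:7]3c2)c1`. The step drawn here, read from left to right, is an azide-tetrazole ring closure. What sits on C4? It is a carbon of a pyrimidine ring, and it carries the azide group through N8. Both of its ring neighbours are nitrogens, and one of them is N7. The azide chain runs from N8 through N9 to N5, and as drawn N9 bears a formal plus charge and N5 a formal minus charge. What lies beyond the reacting atoms? On the ring carbon straight across from C4 sits a phenyl ring, and that phenyl ring carries a trifluoromethyl group meta to the pyrimidine. Now, which bond is new? N7-N5 forms, joining the end of the azide chain to the ring nitrogen beside C4. Nothing leaves the molecule, and you can check that reactant and product are isomers. What does the product look like? The atoms C4, N8, N9, N5 and N7 make up a five-membered tetrazole ring with four nitrogens, and it shares C4 and N7 with the six-membered ring. How many neighbours does N7 have? You count two in the reactant and three in the product: C4, its ring carbon and N5. N5 has one neighbour in the reactant and two in the product, N9 and N7. The product is drawn with no formal charges.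

Barriers are told in electronic energy, at B3LYP-D3(BJ)/def2-SVP; the zero of every barrier is the reactant at its lowest located minimum; the geometries are those optimised in the gas phase, and a solvent model enters by single-point energies on them. For this step the calculation gives a barrier of 25.1 kcal/mol in the gas phase and of 22.9 kcal/mol in a conductor-like polarizable continuum model of acetonitrile, a shift of -2.2 kcal/mol with the change of medium. With 414 steps of this class counted, eight of ten shifts lie from -1.8 kcal/mol to -0.5 kcal/mol, around a median of -1.2 kcal/mol; this step, itself counted, lies below that span. Turning to a further step of this class, take 1.2 kcal/mol off the value in the gas phase, and the result estimates that step's barrier in the conductor-like model of acetonitrile; the margin on that is 0.7 kcal/mol, the span's greatest distance from the median; the margin speaks of the shift alone and leaves open whether the continuum model is right; at 0.7 kcal/mol the margin is over half of the median's 1.2 kcal/mol: the rule says which way the barrier shifts rather than how far. With this step's own numbers the rule reads 25.1 kcal/mol less 1.2 kcal/mol, or 23.9 kcal/mol; the calculation in the conductor-like model of acetonitrile gives 22.9 kcal/mol, a distance of 1.0 kcal/mol, outside the margin; without the 1.2 kcal/mol of the rule the gap is 2.2 kcal/mol.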